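On the board we have a six-membered ring of five carbons and one sulfur, with a formyl group on one of its carbons. The reaction as drawn is `O=C[C:9]1=[CH:8][CH:5]=[CH:4][CH2:1][S:6]1>>O=C[C:9](/[CH:8]=[CH:5]\[CH:4]=[CH2:1])=[S:6]`. Sulfur S6 has two ring neighbours: C9, which carries the formyl group, and the saturated C1, which carries two hydrogens. On the right, S6-C1 is gone and C1 is a methylene end. S6-C9 rises to a double bond, and so do C1-C4 and C5-C8. C4-C5 and C8-C9 drop to single bonds.

The step drawn here, read from left to right, is a six-electron ring opening of a 2H-thiopyran, in which the bond from sulfur to the saturated ring carbon breaks, to an open-chain thiocarbonyl compound with a cis middle double bond.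

From the structures one would expect the ring side to be favoured in energy. The forecaster reasoned that a new carbon-sulfur pi bond would only partly repay the lost sigma bond. It reasoned that this pi bond would be weak because the large sulfur would overlap poorly with carbon. The forecaster thought the formyl group would extend the conjugation of the open chain and stabilise the thiocarbonyl somewhat. It judged that the cyclic diene would already hold part of that conjugation. The opening should therefore be clearly uphill. The forecaster pictured a weak S6-C1 bond that would stretch easily. It reasoned that the barrier would be an intrinsic pericyclic barrier plus much of the reaction energy.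

Now we want the height of the climb. For everything we write on the board, energies are given in electronic energy at ωB97M-V/def2-TZVP//B3LYP-D3(BJ)/def2-SVP in the gas phase and a barrier is counted from the reactant at its lowest located minimum, unless something else is named. The calculation gives a 33.3 kcal/mol barrier above the reactant at its lowest located minimum, in electronic energy at ωB97M-V/def2-TZVP//B3LYP-D3(BJ)/def2-SVP in the gas phase. The blind forecast of 30.0 kcal/mol for the barrier in electronic energy above the reactant at its lowest located minimum at ωB97M-V/def2-TZVP//B3LYP-D3(BJ)/def2-SVP in the gas phase was 3.3 kcal/mol too low.

Let us go through the kinds of energy. Zero-point energy is the vibrational energy that a molecule keeps even in its lowest vibrational state. With that term included, we reach a 32.0 kcal/mol barrier above the reactant at its lowest located minimum, in electronic energy with zero-point energy at ωB97M-V/def2-TZVP//B3LYP-D3(BJ)/def2-SVP in the gas phase. Enthalpy comes next, with a 32.0 kcal/mol barrier above the reactant at its lowest located minimum, in enthalpy at ωB97M-V/def2-TZVP//B3LYP-D3(BJ)/def2-SVP in the gas phase. For free energy we write down a 31.7 kcal/mol barrier above the reactant at its lowest located minimum, in free energy (harmonic, 1 atm) at ωB97M-V/def2-TZVP//B3LYP-D3(BJ)/def2-SVP in the gas phase. With the low modes treated after Grimme, we have a 31.8 kcal/mol barrier above the reactant at its lowest located minimum, in free energy (low modes after Grimme, 1 atm) at ωB97M-V/def2-TZVP//B3LYP-D3(BJ)/def2-SVP in the gas phase. Changing the standard state, we find a 31.7 kcal/mol barrier above the reactant at its lowest located minimum, in free energy (harmonic, 1 M) at ωB97M-V/def2-TZVP//B3LYP-D3(BJ)/def2-SVP in the gas phase. The same change with the Grimme treatment gives a 31.8 kcal/mol barrier above the reactant at its lowest located minimum, in free energy (low modes after Grimme, 1 M) at ωB97M-V/def2-TZVP//B3LYP-D3(BJ)/def2-SVP in the gas phase.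

From where do we count? The minimum at the reactant end of the path is a starting point of its own, and from there we read a 31.8 kcal/mol barrier above the minimum at the reactant end of the path, in electronic energy at ωB97M-V/def2-TZVP//B3LYP-D3(BJ)/def2-SVP in the gas phase.

Where does the step lead? The path ends with a reaction energy of 27.2 kcal/mol between the minima at the two ends of the path, in electronic energy at ωB97M-V/def2-TZVP//B3LYP-D3(BJ)/def2-SVP in the gas phase. We also find a reaction energy of 20.9 kcal/mol between the minima at the two ends of the path, in electronic energy at B3LYP-D3(BJ)/def2-SVP in the gas phase. The third figure is a reaction energy of 22.4 kcal/mol between the reactant and the product, each at its lowest located minimum, in electronic energy at ωB97M-V/def2-TZVP//B3LYP-D3(BJ)/def2-SVP in the gas phase. The blind forecast of 10.0 kcal/mol for the reaction energy in electronic energy between the reactant and the product, each at its lowest located minimum at ωB97M-V/def2-TZVP//B3LYP-D3(BJ)/def2-SVP in the gas phase was 12.4 kcal/mol too low.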